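I start with what the forecaster had. It saw the structures, the bonds that change, the level and the medium. It saw no number of the calculation. So I begin where it began, with the drawing: `CN=[C:7]=[N:5]C.Fc1ccc([C:2](=[O:6])[OH:8])cc1>>C/N=[C:7](/[NH:5]C)[O:6][C:2](c1ccc(F)cc1)=[O:8]`.

As drawn, from left to right, this step is an addition of a carboxylic acid to a carbodiimide over a ring of six, giving the O-acylisourea.

Partner A is `CN=[C:7]=[N:5]C`, which bears N5 and C7, and partner B is `[O:6]=[C:2]([OH:8])c1ccc(F)cc1`, which bears C2, O6, O8 and H8.

I read the drawn bonds one at a time. N5-H8 forms. C7-O6 forms. O8-H8 breaks. N5-C7 drops to a single bond. O6-C2 drops to a single bond. C2-O8 rises to a double bond. So H8 ends up on N5, O6 ends up between C2 and C7, and O8 becomes the new carbonyl oxygen. Each nitrogen of partner A carries a methyl group. Partner B carries a fluorine para to the acid group.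

Now the forecaster's reasoning. The forecaster reasoned that O6 would act as the nucleophile toward C7. It expected C7 to be strongly electrophilic between its two nitrogen atoms. The forecaster expected H8 to migrate from O8 to N5 in the same event. It expected the proton transfer to lead the carbon-oxygen bond formation. It expected H8 to lie roughly between O8 and N5 at the transition state. It expected C7-O6 to be still quite long there, since the central carbon should be attacked from a reasonable distance. The forecaster argued that the concurrent proton transfer should stabilise the charge separation in the cyclic arrangement. It expected the barrier from the complex to rest on that. It concluded that the transition state would be central.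

Now I turn to the calculation. It locates a saddle point with a single imaginary frequency of 385i cm-1. I take the acid side to begin with. The computed structures have O8-H8 at 1.00 Å at the reactant end of the path, and then O8-H8 at 1.37 Å at the transition state.

Where is the proton going? Its destination is N5-H8 at 1.02 Å at the product end of the path. Against that I set N5-H8 at 1.15 Å at the transition state. The forecast of 1.30 Å for N5-H8 was 0.15 Å too long.

The carbon-oxygen bond comes next. Its destination is C7-O6 at 1.41 Å at the product end of the path. Against that stands C7-O6 at 2.11 Å at the transition state. The forecast of 1.85 Å for C7-O6 was 0.26 Å too short.

Lengths are done, so I move to the electrons. Bond orders are Wiberg bond orders in the IAO basis and charges are IAO charges, at B3LYP-D3(BJ)/def2-SVP. I read N5-H8 with a bond order of 0.58 at the transition state, C7-O6 with a bond order of 0.22 and O8-H8 with a bond order of 0.29. The frame around them carries C2-O8 with a bond order of 1.42, N5-C7 with a bond order of 1.49 and O6-C2 with a bond order of 1.44.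

I put these on one scale. N5-H8 stands at 62% of its change in bond order. C7-O6 stands at 24% of its change in bond order. O8-H8 stands at 63% of its change in bond order. On average the three forming and breaking bonds stand at 50% of their change in bond order. As for its overall position, the blind forecast that the transition state would be central holds: the saddle point is central.

What about the sequence? Along the path N5-H8 changes before C7-O6. Along the path O8-H8 and N5-H8 change together. Along the path the bonds change in one stage.

I check the motion across the saddle. Of the stretching of the three forming and breaking bonds in the imaginary mode, O8-H8 makes up 53%. Of the stretching of the three forming and breaking bonds in the imaginary mode, N5-H8 makes up 26%. Of the stretching of the three forming and breaking bonds in the imaginary mode, C7-O6 makes up 21%.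

Which way does charge go? The gap from the HOMO of partner A to the LUMO of partner B at B3LYP-D3(BJ)/def2-SVP, 5.2 eV, is smaller than the gap from the HOMO of partner B to the LUMO of partner A at B3LYP-D3(BJ)/def2-SVP, 8.1 eV. Charge moves as well: partner A has given up 0.25 e of charge at the transition state, and partner B has taken up 0.25 e of charge at the transition state.

That leaves the height, and I commit to one convention for it. The level is ωB97M-V/def2-TZVP//B3LYP-D3(BJ)/def2-SVP in the gas phase and the energies are given in electronic energy, unless something else is named; a barrier is counted from the complex of the two partners. The step as a whole comes to a -8.3 kcal/mol reaction energy in electronic energy between the minima at the two ends of the path at ωB97M-V/def2-TZVP//B3LYP-D3(BJ)/def2-SVP in the gas phase. A surrounding medium is one more question. Going from the gas phase to the SMD (solvation model based on density) continuum model of toluene at B3LYP-D3(BJ)/def2-SVP, in electronic energy, raises the barrier, counted from the separated molecules, by 2.8 kcal/mol. Going from the gas phase to the SMD (solvation model based on density) continuum model of acetonitrile at B3LYP-D3(BJ)/def2-SVP, in electronic energy, raises the barrier, counted from the separated molecules, by 3.8 kcal/mol. Back to the climb itself. Keeping the structures of the saddle point and of the minima on both sides as B3LYP-D3(BJ)/def2-SVP gave them, the barrier in electronic energy above the complex of the two partners in the gas phase is 14.5 kcal/mol at B3LYP-D3(BJ)/def2-SVP, 16.7 kcal/mol at M06-2X/6-31G(d), 14.6 kcal/mol at PBE0-D3(BJ)/def2-TZVP, 15.6 kcal/mol at ωB97X-D/def2-SVP and 16.1 kcal/mol at ωB97M-V/def2-TZVP. The blind forecast of 18.0 kcal/mol for the barrier in electronic energy above the complex of the two partners at ωB97M-V/def2-TZVP//B3LYP-D3(BJ)/def2-SVP in the gas phase was 1.9 kcal/mol too high, which counts as a hit.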